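`Fc1cccc([N:5]=[N+:8]=[N-:9])c1.C/[CH:7]=[CH:4]\[N+](=O)[O-]`

The azide nitrogen N5 sits on a benzene ring that carries a fluorine meta to it; N8 is the central nitrogen of the azide and N9 its terminal one. Across from them stands a carbon-carbon double bond: C7 bears a methyl group, C4 bears a nitro group, and the two groups are drawn cis.

The step as drawn is `Fc1cccc([N:5]=[N+:8]=[N-:9])c1.C/[CH:7]=[CH:4]\[N+](=O)[O-]>>C[C@@H:7]1[N:5](c2cccc(F)c2)[N:8]=[N:9][C@@H:4]1[N+](=O)[O-]`.

N5-C7 forms, N9-C4 forms, and C7-C4 and N5-N8 each drop to a single bond. The product is a ring of five atoms. The step drawn here, read from left to right, is a 1,3-dipolar cycloaddition of an azide to an alkene.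

How high is the barrier of this step, and is there one number to quote? Energies are given in electronic energy at ωB97M-V/def2-TZVP//B3LYP-D3(BJ)/def2-SVP in the gas phase and a barrier is counted from the separated molecules, unless something else is named. On that footing the calculation finds a barrier that comes to 17.5 kcal/mol in electronic energy above the separated molecules at ωB97M-V/def2-TZVP//B3LYP-D3(BJ)/def2-SVP in the gas phase.

What happens to that figure when the bare electronic energy gives way to other kinds of energy? With zero-point energy included, the step has a barrier that comes to 18.6 kcal/mol in electronic energy with zero-point energy above the separated molecules at ωB97M-V/def2-TZVP//B3LYP-D3(BJ)/def2-SVP in the gas phase. Enthalpy yields a barrier that comes to 18.1 kcal/mol in enthalpy above the separated molecules at ωB97M-V/def2-TZVP//B3LYP-D3(BJ)/def2-SVP in the gas phase.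

And free energy? Treating every vibration as harmonic, the calculation arrives at a barrier that comes to 31.6 kcal/mol in free energy (harmonic, 1 atm) above the separated molecules at ωB97M-V/def2-TZVP//B3LYP-D3(BJ)/def2-SVP in the gas phase.

How are the soft vibrations handled? The treatment of low modes after Grimme places the entropy of each vibration between that of a harmonic oscillator and that of a free rotor, closer to the rotor the softer the vibration, while zero-point energy and enthalpy stay harmonic. This treatment leads to a barrier that comes to 32.6 kcal/mol in free energy (low modes after Grimme, 1 atm) above the separated molecules at ωB97M-V/def2-TZVP//B3LYP-D3(BJ)/def2-SVP in the gas phase.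

What does the standard state do? Changing it gives a barrier that comes to 29.7 kcal/mol in free energy (harmonic, 1 M) above the separated molecules at ωB97M-V/def2-TZVP//B3LYP-D3(BJ)/def2-SVP in the gas phase. The same change, with the low modes after Grimme, gives a barrier that comes to 30.7 kcal/mol in free energy (low modes after Grimme, 1 M) above the separated molecules at ωB97M-V/def2-TZVP//B3LYP-D3(BJ)/def2-SVP in the gas phase.

What do other levels of theory make of the same geometries? The barrier in electronic energy above the separated molecules in the gas phase, always with the saddle point and the minima on both sides as optimised at B3LYP-D3(BJ)/def2-SVP, comes to 12.3 kcal/mol at B3LYP-D3(BJ)/def2-SVP, 15.9 kcal/mol at B3LYP-D3(BJ)/def2-TZVP, 20.1 kcal/mol at M06-2X/def2-TZVP, 19.9 kcal/mol at ωB97X-D/def2-TZVP and 17.5 kcal/mol at ωB97M-V/def2-TZVP.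

Each of these can also be set against the level that produced the geometries. Going from B3LYP-D3(BJ)/def2-SVP to B3LYP-D3(BJ)/def2-TZVP//B3LYP-D3(BJ)/def2-SVP, in electronic energy in the gas phase, raises the barrier, counted from the separated molecules, by 3.6 kcal/mol. Going from B3LYP-D3(BJ)/def2-SVP to M06-2X/def2-TZVP//B3LYP-D3(BJ)/def2-SVP, in electronic energy in the gas phase, raises the barrier, counted from the separated molecules, by 7.8 kcal/mol. Going from B3LYP-D3(BJ)/def2-SVP to ωB97X-D/def2-TZVP//B3LYP-D3(BJ)/def2-SVP, in electronic energy in the gas phase, raises the barrier, counted from the separated molecules, by 7.6 kcal/mol.

What remains is the surrounding medium, with two continuum models for each of two solvents. Acetonitrile comes first. The barrier, counted from the separated molecules, moves by 0.5 kcal/mol on the way from the gas phase into a conductor-like polarizable continuum model of acetonitrile, at B3LYP-D3(BJ)/def2-SVP, in electronic energy: the two values count as about the same. The barrier, counted from the separated molecules, moves by 0.5 kcal/mol on the way from the gas phase into the SMD (solvation model based on density) continuum model of acetonitrile, at B3LYP-D3(BJ)/def2-SVP, in electronic energy: the two values count as about the same.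

Toluene is treated the same way. The barrier, counted from the separated molecules, moves by 0.4 kcal/mol on the way from the gas phase into a conductor-like polarizable continuum model of toluene, at B3LYP-D3(BJ)/def2-SVP, in electronic energy: the two values count as about the same. The barrier, counted from the separated molecules, moves by 0.3 kcal/mol on the way from the gas phase into the SMD (solvation model based on density) continuum model of toluene, at B3LYP-D3(BJ)/def2-SVP, in electronic energy: the two values count as about the same.

Where does the step lead, once the ring has closed? The step has a -21.8 kcal/mol reaction energy in electronic energy between the minima at the two ends of the path at ωB97M-V/def2-TZVP//B3LYP-D3(BJ)/def2-SVP in the gas phase. The calculation also shows a -16.2 kcal/mol reaction energy in electronic energy between the minima at the two ends of the path at B3LYP-D3(BJ)/def2-SVP in the gas phase.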